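`[H]/N=[C:7]1/[C@@H]2C[C@@H]2[CH2:4][O:3]1`

On the reacting atoms of this step sit an imino group, on C7, and two hydrogens, on C4, with O3 linking the two carbons: `[H]/N=[C:7]1/[C@@H]2C[C@@H]2[CH2:4][O:3]1>>[H]/N=[CH:7]/[C@@H]1C[C@@H]1[CH:4]=[O:3]`. This step is classed by the bonds that change in it: a carbon-hydrogen bond forms, a carbon-hydrogen bond breaks, a carbon-oxygen bond breaks and a carbon-oxygen single bond becomes a double bond; the other members are steps that start from one molecule, taken from two public data sets and computed anew, that share this pattern. Of a structure only the changing bonds, and which of them have an atom in common, decide on membership; 9 non-hydrogen atoms is the largest member's size. The reactant is bicyclic. A five-membered ring holds C7, O3, C4 and two neighbouring carbons, and these two carbons also belong to a three-membered ring completed by a methylene group. Both ring-fusion carbons are drawn as stereocentres, and each bears one hydrogen. C7 carries a double bond to the imine nitrogen, which bears one hydrogen, a single bond to O3 and a single bond to one ring-fusion carbon. C4 is a methylene carbon bound to O3 and to the other ring-fusion carbon, and H4 is one of its two hydrogens. Neither species carries a formal charge. In the step, C4-H4 breaks and C7-H4 forms, which gives H4 a new carbon partner. C7-O3 breaks, which opens the five-membered ring, and O3-C4 rises to a double bond. At the saddle point, C7, O3, C4 and H4 form a ring of four atoms. The product has two new groups on neighbouring carbons of the three-membered ring: C4 is now the carbon of an aldehyde group, and C7, bearing H4, is the carbon of an open-chain imine group. Both barriers count from the minimum at the reactant end of the path, at B3LYP-D3(BJ)/def2-SVP in the gas phase, with geometries and harmonic frequencies of that level; in this class one molecule passes through the saddle point. To the electronic barrier is added the change in zero-point energy, the energy that a molecule's vibrations keep even at absolute zero. A correction of -6.3 kcal/mol leads from this step's barrier of 91.3 kcal/mol in electronic energy to 85.0 kcal/mol with zero-point energy. Four in five of 63 counted steps of the class show a correction from -5.5 kcal/mol to -3.4 kcal/mol, median -4.3 kcal/mol; this step's correction lies under that range. For a further step of the class: its electronic barrier less 4.3 kcal/mol, margin 1.2 kcal/mol: enough in at least four of five counted steps. Applied here the rule yields 87.0 kcal/mol, the calculation 85.0 kcal/mol; that leaves 2.0 kcal/mol, which is outside the margin.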